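How far along its path does the saddle point of `C[C@@H:1]1[C:9](c2ccc(Cl)cc2)=[CH:3][CH2:7][S:4]1(=O)=O>>C/[CH:1]=[C:9](\c1ccc(Cl)cc1)[CH:3]=[CH2:7].O=[S:4]=O` lie, and does this step go with the others of its class?

Start with the bonds. C1-S4 breaks and C7-S4 breaks, and these are the two bonds that tie sulfur to the carbon frame. Three further bonds change within that frame: C1-C9 rises to a double bond, C3-C7 rises to a double bond, and C9-C3 drops to a single bond.

The step drawn here, read from left to right, is a cheletropic loss of sulfur dioxide from a 3-sulfolene to a diene.

Now take the molecules one at a time. The reactant `C[C@@H:1]1[C:9](c2ccc(Cl)cc2)=[CH:3][CH2:7][S:4]1(=O)=O` is a five-membered ring, and going round it the atoms run C1, C9, C3, C7, S4 and back to C1. S4 stands between C1 and C7 and carries two oxygens, each drawn with a double bond. Both oxygens stay on sulfur, and S4 departs as sulfur dioxide, `O=S=O`. The four ring carbons stay joined in one open chain, the diene `C/[CH:1]=[C:9](\c1ccc(Cl)cc1)[CH:3]=[CH2:7]`, whose double bonds C1-C9 and C3-C7 are linked by the single bond C9-C3.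

What sits at the reacting atoms? C1 carries a methyl group and one hydrogen, and it is a stereocentre as drawn. In the diene the same atom is an alkene carbon that still holds its methyl group and its hydrogen. C9, next to it, bears the para-chlorophenyl group, a benzene ring with chlorine opposite the point of attachment, and C9 has no hydrogen. C3 carries one hydrogen and nothing else beyond its ring neighbours. C7 is a methylene group in the reactant and the bare methylene end of the diene. The two carbons bonded to sulfur are thus unlike: C1 carries the methyl group and stands next to the aryl-bearing C9, whereas C7 carries only hydrogens and stands next to C3. Every carbon keeps the hydrogens it has in the reactant, so the whole change lies in the bonds named at the start.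

Counted from the minimum at the reactant end of the path, the energies are electronic, at B3LYP-D3(BJ)/def2-SVP in the gas phase; how far a bond has come is measured by the share made of its change in Wiberg bond order from end to end of the path. This step's barrier is 19.7 kcal/mol and its reaction energy +2.0 kcal/mol. At the saddle point C1-S4 measures 2.20 Å (bond order 0.40) and C7-S4 measures 2.39 Å (bond order 0.31). There the two breaking bonds have come 53% of their way on the mean; in its class, 408 steps computed alike, the median is 54% and eight of ten lie between 50% and 58%: this step lies inside that span. Up to a reaction energy of +1.1 kcal/mol, their median, these steps make up the half with the lower reaction energies, with saddle points at a median of 54%; the other half at 55%: within a point of each other: in this class the two halves do not part; this step is of the half with the higher reaction energies. Beside two other classes computed alike, from the most downhill on, each with its median reaction energy and the median of how far the bonds have come at its saddle points: 145 steps of the kind a 1,3-dipolar cycloaddition of an azide to an alkyne: -66.6 kcal/mol, 22%; 54 steps of the kind a ring closure of an alpha-diazoimine to a 1,2,3-triazole: -22.4 kcal/mol, 20%; this step's own class, 408 steps: +1.1 kcal/mol, 54%. In this step's class the bonds have come within 4 points of the class's median in eight of ten or more of the steps: so much to allow for on a next step of the class. On the same geometries the more reliable ωB97M-V/def2-TZVP gives this step a barrier of 32.7 kcal/mol and a reaction energy of +14.9 kcal/mol. At ωB97M-V/def2-TZVP the median reaction energy for this step's class would be about +14 kcal/mol in place of +1.1 kcal/mol.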